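Which bonds have to be made and broken, and between which named atoms? Read them off the reaction as drawn: `CN(N)[C:1](O)=[O:2].C[CH2:3][CH2:4][OH:8]>>[O:8]=[CH2:4].CN(N)[C:1](O)([OH:2])[CH2:3]C`. What changes in this step is this: a carbon-carbon bond forms, a hydrogen-oxygen bond forms, a carbon-carbon bond breaks, a hydrogen-oxygen bond breaks, a carbon-oxygen single bond becomes a double bond and a carbon-oxygen double bond becomes a single bond; the class of this step holds steps that start from two molecules, taken from a public data set and computed anew, that share one pattern of such changes with it. In the steps of one class the same bonds change and the same ones share an atom; the members have at most 10 non-hydrogen atoms.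

You have C3-C1 and H8-O2 to make, and C4-C3 and O8-H8 to break. What are the two molecules? One is a carbamic acid, `CN(N)[C:1](=[O:2])O`: its carbon C1 carries the double-bonded oxygen O2, a hydroxyl group and a nitrogen, and that nitrogen bears a methyl group and an amino group. The other is propanol, `C[CH2:3][CH2:4][OH:8]`, an unbranched chain of three carbons: a methyl group stands on C3, C3 is joined to C4, and C4 holds the oxygen O8, whose hydrogen is H8. C3 and C4 are both methylene carbons, each with two hydrogens. What becomes of the alcohol end? C4-O8 rises to a double bond, and C4 with its two hydrogens and O8 comes away as formaldehyde, `[CH2:4]=[O:8]`. And at the acid carbon? C1-O2 drops to a single bond, and O2 takes H8 from O8. What is new in the product `C[CH2:3][C:1](O)([OH:2])N(C)N`? C1 now bears an ethyl group through the new bond C3-C1, and it bears two hydroxyl groups, one of them O2 with the former H8. Which atoms make up the ring at the saddle point? The reacting atoms form a ring of six atoms there: C1, O2, H8, O8, C4 and C3.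

Barriers from the separated molecules, in electronic energy, in the gas phase, on geometries optimised at B3LYP-D3(BJ)/def2-SVP. At M06-2X/def2-TZVP this step's barrier is 86.7 kcal/mol, at ωB97M-V/def2-TZVP 87.3 kcal/mol: a move by +0.6 kcal/mol. Of its class 119 steps are computed alike: for them that move has a median of +1.4 kcal/mol, and eight of ten lie between -0.2 kcal/mol and +2.2 kcal/mol: this step lies inside that span. The class's median move, +1.4 kcal/mol, is smaller than the allowance, so it is the allowance that counts; what carries over to a next step computed alike is the barrier at M06-2X/def2-TZVP plus the class's median, with an allowance of 1.6 kcal/mol, as an estimate of the barrier at ωB97M-V/def2-TZVP: the sum lay that near in eight of ten or more of the steps counted. If nothing is added, this step's barrier at M06-2X/def2-TZVP is 0.6 kcal/mol off the one at ωB97M-V/def2-TZVP; with the median added the sum reads 88.1 kcal/mol and misses by 0.8 kcal/mol: within the allowance; for this one step adding the median widens the miss. This step is itself among the 119 steps counted.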